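How high is the barrier for `c1cc[c:9]([O:2][C:5](c2ccncc2)=[S:3])cc1>>c1cc[c:9]([S:3][C:5](c2ccncc2)=[O:2])cc1`, and what does the structure at the top look like? As drawn, from left to right, this step is a 1,3 shift of an aryl group from oxygen to sulfur in O-aryl thiono compounds.

Reading the drawing: on the left, C9, a carbon of the phenyl ring, carries O2. O2 is joined to C5, and C5 is double bonded to S3 and carries the pyridine ring. On the right, C9 carries S3, and C5 is double bonded to O2. So C9-S3 forms and C9-O2 breaks. In the drawing O2-C5 rises to a double bond and C5-S3 drops to a single bond. What stays put: C5 keeps the pyridine ring, and both O2 and S3 stay on C5 on either side of the arrow.

Open questions for later me: how stretched are the two bonds on C9 at the top? Which of them has come further? What happens to the charge on O2 and S3?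

Ends of the path for reference: the reactant has C9-O2 measuring 1.39 Å at the reactant end of the path, and the product has C9-S3 measuring 1.78 Å at the product end of the path. The bond orders are of Wiberg's kind, in the IAO basis and the charges are IAO charges, at B3LYP-D3(BJ)/def2-SVP. The optimised structure at the top has lengths of 2.30 Å for C9-S3 and 1.88 Å for C9-O2 at the transition state, with a C9-S3 bond order of 0.53 and a C9-O2 bond order of 0.42. Over on C5 there is an O2-C5 bond order of 1.46 and a C5-S3 bond order of 1.36.

How far has each bond come? C9-S3 has covered 51% of the way to its product bond order, and C9-O2 has covered 56% of the way to its product bond order. At the transition state, C9-O2 and C9-S3 are about equally far along, with a synchronicity of 0.96 at the transition state. Where on the path does that put it? This is a central transition state, and along the path the bonds change in one stage.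

Now the charge. The calculation has -0.28 e on O2 at the reactant end of the path and -0.36 e on O2 at the transition state. For the sulfur end the pair is -0.12 e on S3 at the reactant end of the path and -0.03 e on S3 at the transition state.

Then the height. Unless something else is named, barriers are counted from the minimum at the reactant end of the path and given in electronic energy, in the gas phase, at ωB97M-V/def2-TZVP//B3LYP-D3(BJ)/def2-SVP. The climb comes out as a barrier that comes to 44.2 kcal/mol in electronic energy above the minimum at the reactant end of the path at ωB97M-V/def2-TZVP//B3LYP-D3(BJ)/def2-SVP in the gas phase. Does a polar continuum change that? The barrier, counted from the reactant at its lowest located minimum, moves by 0.1 kcal/mol on the way from the gas phase into the SMD (solvation model based on density) continuum model of acetonitrile, at B3LYP-D3(BJ)/def2-SVP, in electronic energy: the two values count as about the same. And where does the step end? It closes with a -10.8 kcal/mol reaction energy in electronic energy between the minima at the two ends of the path at ωB97M-V/def2-TZVP//B3LYP-D3(BJ)/def2-SVP in the gas phase.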